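We begin at the reactant end of the path, with the two partners as drawn and every bond in its drawn place. The step on the board reads `C/[N+:1]([CH2-:6])=[CH:9]/[C:2](C)=[O:10].C[C:3](CO)=[CH2:5]>>C[N:1]1[CH2:6][C@:3](C)(CO)[CH2:5][C@@H:9]1[C:2](C)=[O:10]`. On the left stands the azomethine ylide. N1 carries a methyl group, a formal positive charge and a double bond to C9, and its other carbon, C6, is a methylene end with a formal negative charge. C9 bears one hydrogen and the acetyl group, in which C2 holds a methyl group and the carbonyl oxygen O10. Beside it stands the alkene: C3 bears a methyl group and a hydroxymethyl group, and C5 is its terminal methylene carbon, joined to C3 by the double bond. On the right, the drawing has a five-membered ring with one nitrogen in it.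

The step drawn here, read from left to right, is a 1,3-dipolar cycloaddition of an azomethine ylide to an alkene.

Reading the labels across the arrow, C9-C5 forms and C6-C3 forms, so two new bonds close the ring, and C5-C3 and N1-C9 each drop to a single bond. The transition state on this path is endo, with methyl as the reference group on the alkene, and s-cis at the carbonyl group on C9.

We fix our terms. Unless something else is named, barriers are counted from the complex of the two partners and given in electronic energy, in the gas phase, at B3LYP-D3(BJ)/def2-SVP. The bond orders are of Wiberg's kind, in the IAO basis.

We keep our eye on four atoms, the pair C9 and C5 and the pair C6 and C3. In the calculation, at 3% of the stretch of the path in which the bonds change, the electronic energy at B3LYP-D3(BJ)/def2-SVP in the gas phase is 5.6 kcal/mol above the complex of the two partners, with C9-C5 at 2.80 Å (bond order 0.05), C6-C3 at 2.67 Å (0.07).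

Where does the transition state lie? The transition state lies at 38% of the stretch of the path in which the bonds change. The calculation gives a barrier of 12.2 kcal/mol at B3LYP-D3(BJ)/def2-SVP in the gas phase, in electronic energy, above the complex of the two partners. Right beside it stands a barrier of 14.8 kcal/mol at ωB97M-V/def2-TZVP//B3LYP-D3(BJ)/def2-SVP in the gas phase, in electronic energy, above the complex of the two partners.

How far have the bond changes come at that place? Judged by how far the bond changes have come at the transition state, 33% on average (under 40% early, over 60% late), the transition state is early; the per cent of the stretch says where it lies on the way, which is another measure. Which of C9-C5 and C6-C3 has come further there? At the transition state, C9-C5 is less advanced than C6-C3.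

And do the two new bonds change together or one after the other? Along the path C9-C5 lags behind C6-C3. Each bond has its own mark on the path: C6-C3 has made half of its change by 44% of the stretch of the path in which the bonds change, and C9-C5 has made half of its change by 60% of that stretch. Along the path the bonds change in one stage.

We look at C9-C5 and C6-C3 once more. At 51% of the stretch of the path in which the bonds change, the electronic energy at B3LYP-D3(BJ)/def2-SVP in the gas phase is 9.9 kcal/mol above the complex of the two partners, with C9-C5 at 2.37 Å (bond order 0.39), C6-C3 at 1.98 Å (0.61). The point at 51% of that stretch is not the path's end: its energy stands 42.6 kcal/mol above the minimum at the product end of the path. The step has a reaction energy of -32.7 kcal/mol at B3LYP-D3(BJ)/def2-SVP in the gas phase, in electronic energy, between the minima at the two ends of the path. B3LYP-D3(BJ)/def2-SVP puts this step's reaction energy too high: on the same geometries ωB97M-V/def2-TZVP gives -42.0 kcal/mol.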